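`[CH2:2]=[NH+:1][CH2-:9].C[CH:4]=[CH2:3]>>C[C@H:4]1[CH2:9][NH:1][CH2:2][CH2:3]1`

`[CH2:2]=[NH+:1][CH2-:9].COC(=O)O[CH:4]=[CH2:3]>>COC(=O)O[C@H:4]1[CH2:9][NH:1][CH2:2][CH2:3]1`

Taken from left to right as drawn, each of the two reactions is a 1,3-dipolar cycloaddition of an azomethine ylide to an alkene.

One swap separates the two: C4 bears a methyl group in the methyl member and a methoxycarbonyloxy group, attached through an oxygen, in the methoxycarbonyloxy member. Left-hand side, both members: two separate molecules. One is the azomethine ylide, shared by both, with N1 between C2 and C9, C2-N1 drawn double, a positive charge on N1 and a negative charge on C9. The other is the alkene, C3-C4 drawn double, C3 a bare methylene end and C4 the carbon with the group. Right-hand side: one neutral molecule, a five-membered ring of N1, C2, C3, C4 and C9, with no double bond in the ring. Two bonds form, C2-C3 and C9-C4, and these are what the right-hand side has that the left-hand side lacks. C2-N1 drops to a single bond, and C3-C4 drops to a single bond; the second bond of each of those two pairs is what is gone, and no bond breaks. Placement of the changed group: on the left-hand side it sits directly on C4, an alkene carbon; on the right-hand side it sits directly on C4, now a ring carbon and one end of the new C9-C4 bond.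

The reaction energies compared are electronic ones, from the single level B3LYP-D3(BJ)/def2-SVP; one definition serves both members: right-hand side less left-hand side, taken between the separate, relaxed molecules of the two sides; reactants and products keep their gas-phase structures, and the solvent model is applied to these in a single-point calculation; which member has the lower, that is the more negative, reaction energy is said only for differences above 1.0 kcal/mol.

In the gas phase the reaction energy of the methyl member is -65.7 kcal/mol and that of the methoxycarbonyloxy member -67.6 kcal/mol; the methoxycarbonyloxy member's reaction energy is the lower of the two, by 1.9 kcal/mol.

In a conductor-like polarizable continuum model of acetonitrile, -62.6 kcal/mol is computed as the reaction energy of the methyl member, -65.3 kcal/mol as that of the methoxycarbonyloxy member, so that the methoxycarbonyloxy member lies 2.7 kcal/mol lower.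

The difference, the methoxycarbonyloxy member's reaction energy less the methyl member's, is what a formal exchange would cost or give: the methoxycarbonyloxy member's reaction forwards together with the methyl member's backwards.

From the gas phase to the conductor-like model of acetonitrile, +3.1 kcal/mol is the shift of the methyl member's reaction energy and +2.3 kcal/mol that of the methoxycarbonyloxy member's; the difference between the two changes by 0.8 kcal/mol, from -1.9 kcal/mol to -2.7 kcal/mol.

For this class the count runs over 603 pairs, which draw on 487 reactions: this change of medium shifts a reaction energy by 3.7 kcal/mol and the difference within a pair by 0.6 kcal/mol, median sizes; in eight pairs out of ten the difference changes by at most 1.1 kcal/mol; of 488 pairs with a lower member in the gas phase, that member is still the lower in the conductor-like model of acetonitrile in 466, the other one in none, and the call is too close in 22; this pair was itself counted for the class.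

Given a further pair from this class, carry the difference in the gas phase over unchanged; eight times out of ten the difference in the conductor-like model of acetonitrile lies within 1.1 kcal/mol of that; in 466 of the 488 ranked pairs the lower member stays the same; for a single reaction energy the median shift is 3.7 kcal/mol: at least twice a difference's 0.6 kcal/mol; the 1.1 kcal/mol reflects how the differences scatter, not how accurate the continuum model is.

This pair: a change of 0.8 kcal/mol in the difference, within the 1.1 kcal/mol that covers eight pairs in ten; the ranking is the same both times: the methoxycarbonyloxy member lies lower in the gas phase and in the conductor-like model of acetonitrile.

How often such an estimate holds was counted on some computed cases of the class; for further cases it may hold less often.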